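What sits at the reacting atoms, before anything is claimed about them? Here is the step as drawn: `C/[N:7]=[CH:1]/[CH:6]=[CH:8]\[O:3][C:9](=O)N1CCCC1>>C[N:7](/[CH:1]=[CH:6]\[CH:8]=[O:3])[C:9](=O)N1CCCC1`. On the left, N7 carries a methyl group and is doubly bonded to C1. C1 is singly bonded to C6, C6 is doubly bonded to C8, and C8 holds O3. C1, C6 and C8 each carry one hydrogen. O3 holds the acyl carbon C9, and C9 bears a carbonyl oxygen and the nitrogen of a ring. That ring is saturated and has five members.

What has to change to reach the right-hand side? N7-C9 forms. O3-C9 breaks. C1-C6 rises to a double bond. C8-O3 rises to a double bond. N7-C1 drops to a single bond. C6-C8 drops to a single bond. The step drawn here, read from left to right, is a 1,5-shift of an acyl group from oxygen to nitrogen.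

What does this cost? A barrier belongs to some level, and that level has to be named. The saddle point and the minima on both sides were optimised at B3LYP-D3(BJ)/def2-SVP, and each further level is a single point on those geometries. Two things remain open. What does a change of level do to the barrier of this step? And what height does each level then assign to it?

A sceptic wants the terms fixed before any figure: barriers are counted from the reactant at its lowest located minimum; unless something else is named they are given in electronic energy, in the gas phase, at B3LYP-D3(BJ)/def2-SVP.

Take the change of level. In the calculation, going from B3LYP-D3(BJ)/def2-SVP to M06-2X/def2-TZVP//B3LYP-D3(BJ)/def2-SVP, in electronic energy in the gas phase, raises the barrier, counted from the reactant at its lowest located minimum, by 4.4 kcal/mol. For the other single point, going from B3LYP-D3(BJ)/def2-SVP to PBE0-D3(BJ)/def2-TZVP//B3LYP-D3(BJ)/def2-SVP, in electronic energy in the gas phase, raises the barrier, counted from the reactant at its lowest located minimum, by 1.9 kcal/mol.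

What, then, are the barriers themselves? As computed, keeping the structures of the saddle point and of the minima on both sides as B3LYP-D3(BJ)/def2-SVP gave them, the barrier in electronic energy above the reactant at its lowest located minimum in the gas phase is 19.6 kcal/mol at B3LYP-D3(BJ)/def2-SVP, 24.0 kcal/mol at M06-2X/def2-TZVP and 21.5 kcal/mol at PBE0-D3(BJ)/def2-TZVP.

One more thing needs checking: how do the two sides of the step compare in energy? The calculation finds a reaction energy in electronic energy between the separate, relaxed molecules of the two sides at B3LYP-D3(BJ)/def2-SVP in the gas phase that comes to -4.7 kcal/mol. Next comes a reaction energy in electronic energy between the separate, relaxed molecules of the two sides at M06-2X/def2-TZVP//B3LYP-D3(BJ)/def2-SVP in the gas phase that comes to -0.5 kcal/mol. The remaining single point brings a reaction energy in electronic energy between the separate, relaxed molecules of the two sides at PBE0-D3(BJ)/def2-TZVP//B3LYP-D3(BJ)/def2-SVP in the gas phase that comes to -1.2 kcal/mol.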